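Exam question: how high is the barrier of this step, and what does "the barrier" mean for one saddle point?

In `Fc1ccc([N:6]=[N+:8]=[N-:9])cc1.C[CH:2]=[CH2:7]>>C[C@H:2]1[N:6](c2ccc(F)cc2)[N:8]=[N:9][CH2:7]1`, N6 of the azide carries the para-fluorophenyl ring, N9 is the terminal nitrogen, C2 carries the methyl group and C7 is a methylene end. The bonds N6-C2 and N9-C7 form, so a ring of five atoms closes, with the methyl group and the aryl ring on neighbouring ring atoms.

As drawn, from left to right, this step is a 1,3-dipolar cycloaddition of an azide to an alkene.

The forecaster reasoned that the azide would be only modestly nucleophilic and electrophilic. It reasoned that propene would offer no well-matched frontier orbital. The aryl group was thought to stabilize the azide slightly and so to raise the barrier a little. A small further cost would come from the methyl group beside the aryl nitrogen. The forecaster expected a barrier typical of an azide and an alkene, shifted slightly by these small effects.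

The forecaster reasoned that two new sigma bonds would replace two pi components. It judged the new ring to be nearly free of ring tension. It thought that the product would give up the stabilization of the azide and some conjugation with the aryl ring. It expected a clearly exothermic reaction.

Here the level is ωB97M-V/def2-TZVP//B3LYP-D3(BJ)/def2-SVP in the gas phase, energies are told in electronic energy and a barrier is measured from the separated molecules, save where something else is named. The calculation gives a barrier of 19.0 kcal/mol at ωB97M-V/def2-TZVP//B3LYP-D3(BJ)/def2-SVP in the gas phase, in electronic energy, above the separated molecules. The blind forecast of 22.0 kcal/mol for the barrier in electronic energy above the separated molecules at ωB97M-V/def2-TZVP//B3LYP-D3(BJ)/def2-SVP in the gas phase proved 3.0 kcal/mol too high.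

Each of the next numbers belongs to that same saddle point. With zero-point energy included, the step has a barrier of 20.3 kcal/mol at ωB97M-V/def2-TZVP//B3LYP-D3(BJ)/def2-SVP in the gas phase, in electronic energy with zero-point energy, above the separated molecules.

The enthalpy of activation is the difference in enthalpy between the saddle point and the separated molecules.

This step has a barrier of 19.6 kcal/mol at ωB97M-V/def2-TZVP//B3LYP-D3(BJ)/def2-SVP in the gas phase, in enthalpy, above the separated molecules. Going from electronic energy to enthalpy at B3LYP-D3(BJ)/def2-SVP in the gas phase moves the barrier, counted from the separated molecules, by 0.6 kcal/mol: the two values count as about the same.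

Free energy comes next, and the harmonic treatment yields a barrier of 32.5 kcal/mol at ωB97M-V/def2-TZVP//B3LYP-D3(BJ)/def2-SVP in the gas phase, in free energy (harmonic, 1 atm), above the separated molecules. Going from electronic energy to free energy (harmonic, 1 atm) at B3LYP-D3(BJ)/def2-SVP in the gas phase raises the barrier, counted from the separated molecules, by 13.5 kcal/mol. Treating the low modes after Grimme yields a barrier of 33.2 kcal/mol at ωB97M-V/def2-TZVP//B3LYP-D3(BJ)/def2-SVP in the gas phase, in free energy (low modes after Grimme, 1 atm), above the separated molecules. The change of standard state brings the harmonic figure to a barrier of 30.6 kcal/mol at ωB97M-V/def2-TZVP//B3LYP-D3(BJ)/def2-SVP in the gas phase, in free energy (harmonic, 1 M), above the separated molecules. The low-mode figure becomes a barrier of 31.3 kcal/mol at ωB97M-V/def2-TZVP//B3LYP-D3(BJ)/def2-SVP in the gas phase, in free energy (low modes after Grimme, 1 M), above the separated molecules.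

The step leads to `C[C@@H]1CN=NN1c1ccc(F)cc1`. The path shows a -22.7 kcal/mol reaction energy at B3LYP-D3(BJ)/def2-SVP in the gas phase, in electronic energy, between the minima at the two ends of the path. Its two ends also have a -26.5 kcal/mol reaction energy at ωB97M-V/def2-TZVP//B3LYP-D3(BJ)/def2-SVP in the gas phase, in electronic energy, between the minima at the two ends of the path. The two sides have a -30.9 kcal/mol reaction energy at ωB97M-V/def2-TZVP//B3LYP-D3(BJ)/def2-SVP in the gas phase, in electronic energy, between the separate, relaxed molecules of the two sides. The blind forecast of -26.0 kcal/mol for the reaction energy in electronic energy between the separate, relaxed molecules of the two sides at ωB97M-V/def2-TZVP//B3LYP-D3(BJ)/def2-SVP in the gas phase proved 4.9 kcal/mol too high.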